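`CCC(=O)N[CH2:1][CH:2]=[O:9]`

Three atoms make up the ring in which bonds break and form here: C1, C2 and H2. The starting aldehyde is `CCC(=O)N[CH2:1][CH:2]=[O:9]`. C1 is the methylene carbon next to the amide nitrogen, C2 is the aldehyde carbon, H2 is the hydrogen on C2, and O9 is the aldehyde oxygen. The products are `[O+:9]#[C-:2]` and `CCC(=O)N[CH3:1]`, so the molecule gives up its aldehyde carbon and oxygen as a small fragment, and the hydrogen stays with the amide part.

Reading the drawn structures gives the list of changes. C1-C2 breaks. C2-H2 breaks. C1-H2 forms. The hydrogen moves from one carbon to its neighbour while the link between those two carbons is cut, and that is what closes the ring of three atoms at the transition state.

The structures leave several things open. How high is the barrier for this loss of the aldehyde carbon? Where on the path does the transition state lie? Which of the three bonds has come furthest when the top is reached? And do the changes happen in one go or in separate stages?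

Two conventions are needed to follow the path. On energies, what follows is electronic energy at B3LYP-D3(BJ)/def2-SVP in the gas phase wherever nothing else is named, with each barrier counted from the minimum at the reactant end of the path. On bonding, the bond orders are of Wiberg's kind, in the IAO basis and the charges are IAO charges.

Start at the reactant end and look at where H2 stands relative to C1, and at the length of the bond between the two carbons. There, 2% into the stretch of the path in which the bonds change, the electronic energy at B3LYP-D3(BJ)/def2-SVP in the gas phase stands at 15.8 kcal/mol above the minimum at the reactant end of the path; C1-H2 is 2.54 Å long (bond order 0.01), C2-H2 is 1.11 Å long (0.91), C1-C2 is 1.81 Å long (0.84).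

Next comes the top of the path. On its place, the transition state comes at 38% of the stretch of the path in which the bonds change. By the calculation's own yardstick, judged by how far the bond changes have come, the transition state is early. The height at that point is a barrier of 81.6 kcal/mol in electronic energy above the minimum at the reactant end of the path at B3LYP-D3(BJ)/def2-SVP in the gas phase. A single-point energy on the same geometry gives a barrier of 85.7 kcal/mol in electronic energy above the minimum at the reactant end of the path at ωB97M-V/def2-TZVP//B3LYP-D3(BJ)/def2-SVP in the gas phase.

Which bond has moved the most at the top? For the carbon-carbon bond against the new bond to hydrogen, C1-C2 is further along than C1-H2 at the transition state. Against the old bond to hydrogen, C1-C2 is further along than C2-H2 at the transition state.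

The halfway marks of the three bonds can be set side by side. For the bond between the carbons, C1-C2 is half changed at 45% of the stretch of the path in which the bonds change. For the two bonds to hydrogen, C2-H2 is half changed at 53% of that stretch, and C1-H2 is half changed at 54% of that stretch.

As for the question of stages, along the path the bonds change in one stage.

Now move on toward the product end. The things to check are whether H2 sits at bonding distance from C1, how much bond order remains to C2, and how wide the gap between the two carbons is. At this point, 76% into the stretch of the path in which the bonds change, the electronic energy at B3LYP-D3(BJ)/def2-SVP in the gas phase stands at 19.6 kcal/mol above the minimum at the reactant end of the path; C1-H2 is 1.10 Å long (bond order 0.81), C2-H2 is 1.64 Å long (0.13), C1-C2 is 2.56 Å long (0.10).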